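Which bonds have to be made, and which broken, in `COC(=O)Oc1cccc([C:4]#[N+:2][S-:9])c1.Cl[C:6]#[CH:3]>>COC(=O)Oc1cccc(-[c:4]2[n:2][s:9][c:6](Cl)[cH:3]2)c1`? Read from the labels, two bonds have to be made: C4-C3 and S9-C6. No atom leaves; every atom on the left stands in the product. The carbon-nitrogen bond C4-N2 is drawn triple on the left and stands in a ring on the right. The carbon-carbon bond C3-C6 is also drawn triple on the left and stands in that same ring on the right. C4 keeps the aryl ring, C6 keeps its chlorine, C3 keeps its hydrogen, and the sulfur stays joined to the nitrogen. The product holds a five-membered ring of sulfur, nitrogen and three carbons. The step drawn here, read from left to right, is a 1,3-dipolar cycloaddition of a nitrile sulfide to an alkyne.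

What has to be known before any number can be trusted? First, where the structures came from. The saddle point and the minima on both sides were optimised at B3LYP-D3(BJ)/def2-SVP in the gas phase. Every other level here is a single-point energy on those structures. A barrier belongs to a level, and the level has to be named before the number. Three questions are open. How high is the barrier at the level of the geometry? What is the reaction energy there? And what do other levels give for each?

Unless something else is named, an energy here is an electronic energy at B3LYP-D3(BJ)/def2-SVP in the gas phase, and a barrier is counted from the separated molecules. For the climb to the saddle point, the calculation finds a 7.4 kcal/mol barrier in electronic energy above the separated molecules at B3LYP-D3(BJ)/def2-SVP in the gas phase. And for the whole step, from the left side to the right? Here it has a -84.9 kcal/mol reaction energy in electronic energy between the separate, relaxed molecules of the two sides at B3LYP-D3(BJ)/def2-SVP in the gas phase.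

A sceptic stops here, with one level in hand. What does a second level make of this saddle point? Take M06-2X/6-31G(d). It brings an 11.3 kcal/mol barrier in electronic energy above the separated molecules at M06-2X/6-31G(d)//B3LYP-D3(BJ)/def2-SVP in the gas phase. For the whole step it has a -87.4 kcal/mol reaction energy in electronic energy between the separate, relaxed molecules of the two sides at M06-2X/6-31G(d)//B3LYP-D3(BJ)/def2-SVP in the gas phase. How large is the shift against the level of the geometry? In electronic energy in the gas phase, the change from B3LYP-D3(BJ)/def2-SVP to M06-2X/6-31G(d)//B3LYP-D3(BJ)/def2-SVP raises the barrier, counted from the separated molecules, by 3.9 kcal/mol.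

Another functional and another basis set remain: ωB97X-D/6-311+G(d,p). This level returns a 12.6 kcal/mol barrier in electronic energy above the separated molecules at ωB97X-D/6-311+G(d,p)//B3LYP-D3(BJ)/def2-SVP in the gas phase. For the whole step it has a -87.5 kcal/mol reaction energy in electronic energy between the separate, relaxed molecules of the two sides at ωB97X-D/6-311+G(d,p)//B3LYP-D3(BJ)/def2-SVP in the gas phase. And the shift, counted once again against the level of the geometry? In electronic energy in the gas phase, the change from B3LYP-D3(BJ)/def2-SVP to ωB97X-D/6-311+G(d,p)//B3LYP-D3(BJ)/def2-SVP raises the barrier, counted from the separated molecules, by 5.2 kcal/mol.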